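In `N#CC[N:1]=[N+:6]=[N-:7].CNC(=O)[CH:9]=[CH2:3]>>CNC(=O)[C@H:9]1[N:1](CC#N)[N:6]=[N:7][CH2:3]1`, a methylene group bearing a cyano group sits on N1 of the azide, and a methylamide carbonyl group sits on C9 of the alkene. The step drawn here, read from left to right, is a 1,3-dipolar cycloaddition of an azide to an alkene.

What stands on each side? On the left are two molecules: the azide `N#CC[N:1]=[N+:6]=[N-:7]`, a chain of N1, N6 and N7 with a formal positive charge on N6 and a formal negative charge on N7, and the alkene `[CH2:3]=[CH:9]C(=O)NC`, whose double bond joins C9 to the methylene end C3. On the right is one molecule, `CNC(=O)[C@@H]1CN=NN1CC#N`. Its ring has five members, three nitrogens and two carbons, and it carries no formal charges.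

Which bonds are new, and which are gone? N1-C9 forms, joining the two substituted atoms. N7-C3 forms, joining the unsubstituted end of the azide to the methylene end of the alkene. No connection between two atoms is gone from the drawing. N1-N6 drops to a single bond, and C9-C3 drops to a single bond.

What does the product drawing add at C9? Bonded to a hydrogen, the amide carbonyl carbon, N1 and C3, this atom is a stereocentre, drawn as one enantiomer.

The energies are electronic, in the gas phase; one set of geometries, optimised at B3LYP-D3(BJ)/def2-SVP, serves both levels; each reaction energy is taken between the separate, relaxed molecules of the two sides. At B3LYP-D3(BJ)/def2-SVP this step's reaction energy is -30.5 kcal/mol; at B3LYP-D3(BJ)/def2-TZVP it is -23.0 kcal/mol, a shift of +7.5 kcal/mol. Within the class, over 636 counted steps, the median shift is +6.8 kcal/mol, with eight of ten between +6.1 kcal/mol and +8.1 kcal/mol; this step, one of those counted, lies inside that span. On a further step of the class, the class's rule gives that step's reaction energy at B3LYP-D3(BJ)/def2-TZVP as the one at B3LYP-D3(BJ)/def2-SVP plus 6.8 kcal/mol, usually to within 1.3 kcal/mol (how far that span reaches from its median); it is the shift's spread that the margin measures: how near either level comes to the true value is another matter. Applied to this step, the rule turns -30.5 kcal/mol into -23.7 kcal/mol (plus 6.8 kcal/mol), where B3LYP-D3(BJ)/def2-TZVP gives -23.0 kcal/mol; the two values lie 0.7 kcal/mol apart, inside the margin.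

How often such an estimate holds was counted on some computed cases of the class; for further cases it may hold less often.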